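In `C/[CH:2]=[CH:9]/[CH:1]=[CH2:8].N#CCOC(=O)[CH:3]=[CH2:6]>>C[C@@H:2]1[CH:9]=[CH:1][CH2:8][CH2:6][C@@H:3]1C(=O)OCC#N` a methyl group sits on C2, at one end of the diene, and an ester group sits on C3 of the alkene. The other end of the diene, C8, is a methylene end with two hydrogens, and C9 and C1 between the two ends carry one hydrogen each. C6, the other alkene carbon, is a methylene end as well, and C3 carries one hydrogen beside the carbonyl carbon of the ester group. The ester oxygen carries a cyanomethyl group, so the cyano group stands at the end of that chain, outside the reacting atoms.

As drawn, from left to right, this step is a Diels-Alder reaction.

Which atoms of the two molecules meet? The two methylene ends bond to each other: C8-C6 forms. The two substituted carbons bond to each other as well: C2-C3 forms. These are the two new carbon-carbon single bonds, and each joins an atom of the diene to an atom of the alkene.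

What becomes of the bonds already there? In the diene, C9-C2 drops to a single bond and C8-C1 drops to a single bond, while C1-C9, single as drawn, rises to a double bond. In the alkene, C6-C3 drops to a single bond. The methyl group, the ester group and its cyano group keep all their own bonds.

What is new in the product? It has a six-membered carbon ring with one double bond in it. C2 now bears the methyl group and C3 the ester group, on adjacent ring atoms, and both are stereocentres as drawn.

Gas phase, electronic energies, barriers from the separated molecules; the geometries come from B3LYP-D3(BJ)/def2-SVP. From B3LYP-D3(BJ)/def2-SVP to B3LYP-D3(BJ)/def2-TZVP this step's barrier goes from 5.3 kcal/mol to 10.1 kcal/mol: by +4.8 kcal/mol. The 3,831 steps of its class computed alike show +4.1 kcal/mol in the median for that change, eight of ten between +3.3 kcal/mol and +5.1 kcal/mol: this step lies inside that span. Add the class's median to a barrier at B3LYP-D3(BJ)/def2-SVP: in eight of ten or more of these steps the sum lay within 1.0 kcal/mol of the barrier at B3LYP-D3(BJ)/def2-TZVP; on a next step of the class allow for as much. This step's own sum, 9.4 kcal/mol, misses its barrier at B3LYP-D3(BJ)/def2-TZVP by 0.7 kcal/mol: within the allowance.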